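The forecaster thought at once of a four-center fragmentation. The reactant is `NC(=O)C(O)=C(O)O`, and with labels the step reads `N[C:6](=O)[C:9](O)=[C:1](O)[OH:3]>>O[C:1]#[C:9]O.N[C:6](=O)[OH:3]`. The amide carbon C6 sits on C9, and the hydroxyl oxygen O3 sits on C1, the other carbon of the double bond. C6-O3 forms, C9-C6 breaks and C1-O3 breaks. The hydroxyl group ends up on C6, so the products are `N[C:6](=O)[OH:3]` and `O[C:1]#[C:9]O`. The reacting atoms C6, C9, C1 and O3 make a ring of four atoms.

How high would such a step be? The forecaster reasoned that the oxygen has to swing from one carbon to a carbon that is not its neighbour while two single bonds break. It argued that the new carbon-oxygen bond should repay only part of that cost and that overlap in a ring of four should be poor. It thought that the carbonyl group on C6 and the remaining hydroxyl groups would help a little, and it expected a very high barrier all the same.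

Where on the path would the saddle point lie? The forecaster judged the alkyne product to be a high-energy species and assumed that the conjugation of the amide with the double bond would be given up. It therefore expected an energy-demanding step with a late transition state.

What would that mean for the two breaking bonds? The forecaster expected both of them to be stretched a long way beyond their normal lengths. It guessed that C9-C6 would be the longer of the two at the saddle point.

Now the geometry from the calculation. The starting minimum has C9-C6 measuring 1.45 Å at the reactant end of the path and C1-O3 measuring 1.34 Å. At the saddle point the calculation gives 1.56 Å for C6-O3 and 1.59 Å for C9-C6 and 2.15 Å for C1-O3 at the transition state.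

How do the bonds stand when counted by bond order? For what comes next, charges are IAO charges and bond orders are Wiberg bond orders in the IAO basis, at B3LYP-D3(BJ)/def2-SVP. The calculation gives a bond order of 0.75 for C9-C6 at the transition state and a bond order of 0.24 for C1-O3. In terms of progress, C9-C6 stands at 33% of its change in bond order, and C1-O3 stands at 79% of its change in bond order. For the new bond, C6-O3 stands at 63% of its change in bond order. Over the whole ring, on average the three forming and breaking bonds stand at 58% of their change in bond order.

The energy is the remaining question. As a convention, the level is ωB97M-V/def2-TZVP//B3LYP-D3(BJ)/def2-SVP in the gas phase and the energies are given in electronic energy, unless something else is named; a barrier is counted from the minimum at the reactant end of the path. The calculation gives a barrier of 94.1 kcal/mol in electronic energy above the minimum at the reactant end of the path at ωB97M-V/def2-TZVP//B3LYP-D3(BJ)/def2-SVP in the gas phase. Across the three functionals, the same saddle point gives a barrier in electronic energy above the minimum at the reactant end of the path in the gas phase of 95.7 kcal/mol at B3LYP-D3(BJ)/def2-SVP, 97.8 kcal/mol at M06-2X/def2-TZVP and 94.1 kcal/mol at ωB97M-V/def2-TZVP. From end to end the calculation gives a reaction energy of 39.8 kcal/mol in electronic energy between the minima at the two ends of the path at ωB97M-V/def2-TZVP//B3LYP-D3(BJ)/def2-SVP in the gas phase.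

The verdicts go guess by guess. On the height: the blind forecast of 62.0 kcal/mol for the barrier in electronic energy above the minimum at the reactant end of the path at ωB97M-V/def2-TZVP//B3LYP-D3(BJ)/def2-SVP in the gas phase came out 32.1 kcal/mol too low. On the place of the saddle point: the blind forecast that the transition state would be late does not hold: the transition state is central. On the carbon-carbon bond: the blind forecast of 2.10 Å for C9-C6 at the transition state came out 0.51 Å too long. On the carbon-oxygen bond that is given up: the forecast of 1.95 Å for C1-O3 came out 0.20 Å too short.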